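In the reactant `C[B:6](C)[C@@H:4]1[CH:7]=[CH:2][CH:8]=[C:3]1c1cc(F)cc(F)c1`, the dimethylboryl group sits on the saturated ring carbon C4, and the difluorophenyl group sits on the neighbouring ring carbon C3. In the product `C[B:6](C)[C@:3]1(c2cc(F)cc(F)c2)[CH:4]=[CH:7][CH:2]=[CH:8]1`, C3 carries both groups and C4 carries a hydrogen. Each molecule holds a five-membered carbon ring. Reading the two drawings against each other, B6-C4 breaks and B6-C3 forms. C4-C7 and C8-C2 each rise to a double bond, while C3-C8 and C2-C7 each drop to a single bond. The step drawn here, read from left to right, is a [1,5]-sigmatropic shift of a boryl group around a cyclopentadiene ring.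

The forecaster pictured the empty p orbital of boron bridging C4 and C3 at the saddle point, and it reasoned that this bridging would ease the shift. The difluorophenyl group on C3 should raise the barrier slightly. The forecaster expected the step to be uphill, since the aryl group would lose its conjugation with the diene. It reasoned that a quaternary C3 bearing both groups would add to that cost.

For the numbers that answer these questions, energies are given in electronic energy at ωB97M-V/def2-TZVP//B3LYP-D3(BJ)/def2-SVP in the gas phase, unless something else is named, and a barrier is counted from the reactant at its lowest located minimum. The calculation finds a barrier in electronic energy above the reactant at its lowest located minimum at ωB97M-V/def2-TZVP//B3LYP-D3(BJ)/def2-SVP in the gas phase that comes to 7.5 kcal/mol. The blind forecast of 13.0 kcal/mol for the barrier in electronic energy above the reactant at its lowest located minimum at ωB97M-V/def2-TZVP//B3LYP-D3(BJ)/def2-SVP in the gas phase came out 5.5 kcal/mol too high.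

The same saddle point can be quoted in other kinds of energy. With zero-point energy included, the step has a barrier in electronic energy with zero-point energy above the reactant at its lowest located minimum at ωB97M-V/def2-TZVP//B3LYP-D3(BJ)/def2-SVP in the gas phase that comes to 7.3 kcal/mol. In enthalpy, the step shows a barrier in enthalpy above the reactant at its lowest located minimum at ωB97M-V/def2-TZVP//B3LYP-D3(BJ)/def2-SVP in the gas phase that comes to 6.8 kcal/mol. The harmonic free energy yields a barrier in free energy (harmonic, 1 atm) above the reactant at its lowest located minimum at ωB97M-V/def2-TZVP//B3LYP-D3(BJ)/def2-SVP in the gas phase that comes to 8.5 kcal/mol. The treatment of the low modes gives a barrier in free energy (low modes after Grimme, 1 atm) above the reactant at its lowest located minimum at ωB97M-V/def2-TZVP//B3LYP-D3(BJ)/def2-SVP in the gas phase that comes to 8.1 kcal/mol. The standard state of a free energy names the reference to which each species is referred: a fixed pressure for a gas, a fixed concentration for a dissolved species. On the concentration scale, the harmonic treatment yields a barrier in free energy (harmonic, 1 M) above the reactant at its lowest located minimum at ωB97M-V/def2-TZVP//B3LYP-D3(BJ)/def2-SVP in the gas phase that comes to 8.5 kcal/mol. The low-mode treatment on that scale gives a barrier in free energy (low modes after Grimme, 1 M) above the reactant at its lowest located minimum at ωB97M-V/def2-TZVP//B3LYP-D3(BJ)/def2-SVP in the gas phase that comes to 8.1 kcal/mol.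

The next question is how the barrier moves on the same geometries. On the geometries optimised at B3LYP-D3(BJ)/def2-SVP, the saddle point's and those of the minima on both sides, the barrier in electronic energy above the reactant at its lowest located minimum in the gas phase comes to 9.7 kcal/mol at B3LYP-D3(BJ)/def2-SVP, 10.4 kcal/mol at B3LYP-D3(BJ)/def2-TZVP, 7.2 kcal/mol at M06-2X/6-311+G(d,p) and 7.5 kcal/mol at ωB97M-V/def2-TZVP. Within one functional, going from B3LYP-D3(BJ)/def2-SVP to B3LYP-D3(BJ)/def2-TZVP//B3LYP-D3(BJ)/def2-SVP, in electronic energy in the gas phase, moves the barrier, counted from the reactant at its lowest located minimum, by 0.7 kcal/mol, which counts as about the same. With a change of functional and basis set, going from B3LYP-D3(BJ)/def2-SVP to M06-2X/6-311+G(d,p)//B3LYP-D3(BJ)/def2-SVP, in electronic energy in the gas phase, lowers the barrier, counted from the reactant at its lowest located minimum, by 2.5 kcal/mol.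

The saddle point leads on to the product. The path ends with a 5.7 kcal/mol reaction energy in electronic energy between the minima at the two ends of the path at ωB97M-V/def2-TZVP//B3LYP-D3(BJ)/def2-SVP in the gas phase. The geometry's own level gives a 7.9 kcal/mol reaction energy in electronic energy between the minima at the two ends of the path at B3LYP-D3(BJ)/def2-SVP in the gas phase. The two sides show a 5.7 kcal/mol reaction energy in electronic energy between the separate, relaxed molecules of the two sides at ωB97M-V/def2-TZVP//B3LYP-D3(BJ)/def2-SVP in the gas phase. The blind forecast of 4.0 kcal/mol for the reaction energy in electronic energy between the separate, relaxed molecules of the two sides at ωB97M-V/def2-TZVP//B3LYP-D3(BJ)/def2-SVP in the gas phase came out 1.7 kcal/mol too low, which counts as a hit.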